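`C=[C:3]([N:8]=O)[C:7](=O)[O:5]C`

The forecaster thought first of a ring of four reacting atoms, C3, N8, O5 and C7, that rearranges in a single step. The structures say what has to happen. In `C=[C:3]([N:8]=O)[C:7](=O)[O:5]C` the nitroso nitrogen N8 sits on the alkene carbon C3, and the neighbouring ester carbon C7 carries the methoxy oxygen O5. On the product side stand `C[O:5][N:8]=O` and `C=[C:3]=[C:7]=O`. C3-N8 breaks, C7-O5 breaks, and O5-N8 forms.

How high would the barrier be? The forecaster reasoned that an in-plane lone pair on N8 could reach toward O5 and let the new bond to oxygen grow without a four-centre overlap of the pi systems, which it thought would spare some of the cost. It argued that O5 should migrate readily, since the ester carbonyl could take up electron density as the bond from C7 to oxygen stretches. The bond from C3 to nitrogen was thought to be weak from the start. Against this, the forecaster judged the cumulated carbon fragment to be costly to make and the second fragment to offer limited compensation. From that balance it expected a barrier that is demanding yet still within reach.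

Where on the path would the saddle point lie, and what would it look like? The forecaster reasoned that costly products should push the transition state late, close to the two fragments in appearance. It therefore expected the bond from C3 to nitrogen to be stretched well beyond its starting length. It also expected the contact between O5 and N8 to be drawn in already toward a bonding distance.

Now the geometry of the optimised saddle point, beginning with the new bond. The reacting atoms do close a ring of four atoms there, and the structure has O5-N8 at 1.77 Å at the transition state, against O5-N8 at 1.39 Å at the product end of the path. On this distance, the blind forecast of 1.75 Å for O5-N8 at the transition state came out 0.02 Å too short, which counts as a hit.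

Next the bond that releases the nitrogen. It starts as C3-N8 at 1.45 Å at the reactant end of the path, and the saddle point has C3-N8 at 2.36 Å at the transition state. The forecast of 2.05 Å for C3-N8 came out 0.31 Å too short.

The third bond of the ring is C7-O5, on whose length no figure had been offered. The calculation puts C7-O5 at 1.34 Å at the reactant end of the path and C7-O5 at 2.05 Å at the transition state. The motion across the saddle point belongs to a single imaginary frequency of 347i cm-1, and of the stretching of the three forming and breaking bonds in the imaginary mode, C7-O5 makes up 67%.

How far has each bond come? A convention is needed before that can be answered: charges are IAO charges and bond orders are Wiberg bond orders in the IAO basis, at B3LYP-D3(BJ)/def2-SVP. By this count C3-N8 has covered 80% of the way to its product bond order at the transition state, and C7-O5 has covered 77% of the way to its product bond order. For the new bond, O5-N8 has covered 53% of the way to its product bond order. Over the whole ring, the three forming and breaking bonds have made 70% of their change in bond order on average. Regarding the place of the saddle point on the path, the blind forecast that the transition state would be late holds: the transition state is late.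

What remains is the energy, and here too a convention comes in: energies are given in electronic energy at ωB97M-V/def2-TZVP//B3LYP-D3(BJ)/def2-SVP in the gas phase, unless something else is named, and a barrier is counted from the minimum at the reactant end of the path. The two ends of the path are separated by a 54.9 kcal/mol reaction energy in electronic energy between the minima at the two ends of the path at ωB97M-V/def2-TZVP//B3LYP-D3(BJ)/def2-SVP in the gas phase. The climb to the four-membered saddle point is a barrier in electronic energy above the minimum at the reactant end of the path at ωB97M-V/def2-TZVP//B3LYP-D3(BJ)/def2-SVP in the gas phase that comes to 78.3 kcal/mol. Set against that figure, the blind forecast of 52.0 kcal/mol for the barrier in electronic energy above the minimum at the reactant end of the path at ωB97M-V/def2-TZVP//B3LYP-D3(BJ)/def2-SVP in the gas phase came out 26.3 kcal/mol too low.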